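In `CC(=O)[C:5]#[N+:6][O-:9].C1COC([C:7]#[N:1])O1>>CC(=O)[c:5]1[n:6][o:9][c:7](C2OCCO2)[n:1]1` two bonds have to be made, C5-N1 and O9-C7. O9 is the negatively charged oxygen of `CC(=O)[C:5]#[N+:6][O-:9]`, and C7 is the carbon of the cyano group in `[N:1]#[C:7]C1OCCO1`. C5 is the carbon triple-bonded to the positively charged N6, and N1 is the cyano nitrogen. C5-N6 and N1-C7 are drawn as triple bonds on the left and stand as ring bonds on the right. C5 keeps the acetyl group, C7 keeps the dioxolane ring, and the product's new ring holds five atoms: C5, N6, O9, C7 and N1.

As drawn, from left to right, this step is a 1,3-dipolar cycloaddition of a nitrile oxide to a nitrile.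

At the transition state the reacting atoms form a ring of five atoms. What has to be known about that saddle point? How high it stands, certainly, but high above what, in which kind of energy, and by which method? One saddle point can be quoted as several numbers, all of them correct, so the first task is to pin down what a given number refers to. Barriers are counted from the separated molecules; unless something else is named they are given in electronic energy, in the gas phase, at ωB97M-V/def2-TZVP//B3LYP-D3(BJ)/def2-SVP. On that footing the calculation yields a barrier in electronic energy above the separated molecules at ωB97M-V/def2-TZVP//B3LYP-D3(BJ)/def2-SVP in the gas phase that comes to 11.5 kcal/mol.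

Is that number tied to the method that supplies it? The test is to hold the structures still and change only the level of theory. On the geometries optimised at B3LYP-D3(BJ)/def2-SVP, the saddle point's and those of the minima on both sides, the barrier in electronic energy above the separated molecules in the gas phase comes to 8.0 kcal/mol at B3LYP-D3(BJ)/def2-SVP, 10.9 kcal/mol at B3LYP-D3(BJ)/def2-TZVP, 13.1 kcal/mol at M06-2X/6-311+G(d,p), 12.9 kcal/mol at ωB97X-D/6-311+G(d,p) and 11.5 kcal/mol at ωB97M-V/def2-TZVP.

That row leaves one further question: how far does each level stand from the one that made the geometries? Take that level as the reference. Set against B3LYP-D3(BJ)/def2-SVP, B3LYP-D3(BJ)/def2-TZVP//B3LYP-D3(BJ)/def2-SVP raises the barrier, counted from the separated molecules, by 2.9 kcal/mol, both in electronic energy in the gas phase. The next level goes through the same comparison. Set against B3LYP-D3(BJ)/def2-SVP, M06-2X/6-311+G(d,p)//B3LYP-D3(BJ)/def2-SVP raises the barrier, counted from the separated molecules, by 5.1 kcal/mol, both in electronic energy in the gas phase. A third comparison remains. Set against B3LYP-D3(BJ)/def2-SVP, ωB97X-D/6-311+G(d,p)//B3LYP-D3(BJ)/def2-SVP raises the barrier, counted from the separated molecules, by 4.9 kcal/mol, both in electronic energy in the gas phase.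

Where does the step lead once the ring has closed? A barrier is silent on that, so the two ends of the path have to be compared. The path ends on a -47.2 kcal/mol reaction energy in electronic energy between the minima at the two ends of the path at B3LYP-D3(BJ)/def2-SVP in the gas phase. The calculation finds a -53.0 kcal/mol reaction energy in electronic energy between the minima at the two ends of the path at ωB97M-V/def2-TZVP//B3LYP-D3(BJ)/def2-SVP in the gas phase.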